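Question: for the rearrangement `[H]/N=[C:8](/C)[NH:4][C@@:3]1(C)N[N:1]1C>>[H]/N=[C:8](/C)[N:1](C)N/[C:3](C)=[N:4]/[H]`, which bonds change, how does the saddle point look, and how high is the barrier?

Read the reactant `[H]/N=[C:8](/C)[NH:4][C@@:3]1(C)N[N:1]1C` as drawn. N1 is a ring nitrogen of a three-membered ring made of C3, N1 and one further nitrogen that bears a hydrogen. N1 carries a methyl group. C3 carries a methyl group too, and outside the ring it is bonded to N4, which bears one hydrogen. N4 is in turn bonded to C8, a carbon that holds a methyl group and a double bond to an imine nitrogen with its hydrogen. In the product `[H]/N=[C:8](/C)[N:1](C)N/[C:3](C)=[N:4]/[H]` the three-membered ring is gone and the molecule is an open chain.

Setting the two drawings side by side gives the list of changes. N1-C8 forms. C8-N4 breaks. N1-C3 breaks, which opens the ring. C3-N4 rises to a double bond, and N4 keeps its hydrogen. The bond between the two ring nitrogens stays, so in the product C8 and C3 hang on neighbouring nitrogens. The reacting atoms N1, C3, N4 and C8 form a ring of four atoms at the transition state.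

What would one expect from the structures alone? The forecaster reasoned that the methyl group should make N1 a fair nucleophile and that C8 should be an acceptable electrophile. It reasoned that the attack of N1 on C8 should be the more advanced event at the saddle point. The new bond was therefore expected to be fairly short there. The forecaster thought that the ring bond would be stretched further than that in length while keeping appreciable bonding, since its cleavage should feed the electrons for the new double bond. On the energy, the forecaster argued that opening the small ring and gaining a double bond should help, and that a four-centred array with three bonds reorganising should cost a good deal. It concluded that the first effect should temper the second.

Now the geometry of the saddle point. The calculation gives N1-C3 at 1.59 Å and C8-N4 at 1.87 Å and N1-C8 at 1.68 Å at the transition state. On the ring bond: the forecast of 1.90 Å for N1-C3 came out 0.31 Å too long. On the new bond: the forecast of 1.80 Å for N1-C8 came out 0.12 Å too long, which counts as a hit.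

How far has each bond come? A word on definitions is needed here: charges are IAO charges and bond orders are Wiberg bond orders in the IAO basis, at B3LYP-D3(BJ)/def2-SVP on the data set's geometries. For the new bond and the ring bond the calculation finds that N1-C8 has made 57% of its change in bond order at the transition state, and that N1-C3 has made 31% of its change in bond order. On these two bonds: the blind forecast that N1-C8 would be further along than N1-C3 at the transition state holds: at the transition state, N1-C3 is less advanced than N1-C8. For the bond that releases C8, C8-N4 has made 56% of its change in bond order at the transition state, and at the transition state, N1-C8 and C8-N4 are about equally far along. The bond that gains double-bond character shows a C3-N4 bond order of 1.22 at the transition state. Over the whole set, the three forming and breaking bonds have made 48% of their change in bond order on average, and the saddle point is central.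

Where does the charge sit in the four-membered array? The calculation puts -0.57 e on N4 at the transition state and -0.07 e on N1. The two carbons carry 0.35 e on C3 and 0.30 e on C8.

Only now the energies, and their convention comes with them: the level is B3LYP-D3/TZVP in the gas phase and the energies are given in electronic energy, unless something else is named; a barrier is counted from the reactant as the data set optimised it on its own. The RGD1 data set gives the energies, at B3LYP-D3/TZVP; ours, on the set's geometries, are the bond orders and charges, at B3LYP-D3(BJ)/def2-SVP; the set assigned the saddle point to this reaction with a trained classifier, and it reports no path followed from it at a DFT level. The data set lists this step in the opposite direction: the side told here as the reactant is the one that it lists as the product, and the barrier told here is counted from the data set's own energies of the saddle point and of that side.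

How high is the climb? The calculation gives a 57.6 kcal/mol barrier in electronic energy at B3LYP-D3/TZVP in the gas phase (above the reactant as the data set optimised it on its own). On this height: the blind forecast of 28.0 kcal/mol for the barrier in electronic energy at B3LYP-D3/TZVP in the gas phase (above the reactant as the data set optimised it on its own) came out 29.6 kcal/mol too low.

How do the two sides compare? The calculation gives a reaction energy of -17.8 kcal/mol in electronic energy at B3LYP-D3/TZVP in the gas phase (between the molecules of the two sides, each as the data set optimised it on its own). For the way back from the open chain to the three-membered ring it gives a reverse barrier of 75.4 kcal/mol in electronic energy at B3LYP-D3/TZVP in the gas phase (above the product as the data set optimised it on its own).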